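Start with the groups on and next to the reacting atoms in `C[C:3]([CH3:4])=[CH:8][C-:9](C)[N+:2]#[C:6]C1CCC1>>C[C:3](=[CH2:4])/[CH:8]=[C:9](C)\[N:2]=[CH:6]\C1CCC1`. C6 carries a cyclobutyl ring and a triple bond to N2, which bears the formal positive charge. C9, also bonded to N2, carries a methyl group and the formal negative charge. C8 bears one hydrogen and links C9 to C3, and C3 carries two methyl groups, of which C4 is the one that gives up H4. The step drawn here, read from left to right, is a [1,6] shift of hydrogen from a methyl group, cis to the dipole on the far carbon of the vinyl group, to the nitrile carbon of a C-vinyl nitrile ylide, giving a 2-azatriene. H4 changes partner: the H4-C4 bond breaks and the H4-C6 bond forms. Along the chain between them, C3-C8 drops to a single bond, while C4-C3 and C8-C9 each rise to a double bond. The product carries no formal charges, and C6 now bears the former H4, the cyclobutyl ring and a double bond to N2. Gas phase, electronic energies, barriers from the reactant at its lowest located minimum; the geometries come from B3LYP-D3(BJ)/def2-SVP. Between M06-2X/def2-TZVP and ωB97M-V/def2-TZVP this step's barrier moves by -0.7 kcal/mol: from 15.3 kcal/mol to 14.6 kcal/mol. In its class the 166 steps computed alike have a median move of -1.0 kcal/mol; eight of ten moves range from -1.5 kcal/mol to -0.7 kcal/mol: this step lies at the upper edge of that span. The ωB97M-V/def2-TZVP barrier of a next step computed alike is estimated from its M06-2X/def2-TZVP barrier by adding the class's median, and 0.5 kcal/mol is the allowance: in eight of ten cases or more a counted step stayed within the allowance. Two distances for this step: 0.7 kcal/mol between its barriers at M06-2X/def2-TZVP and at ωB97M-V/def2-TZVP as they stand, 0.3 kcal/mol once the median is added (14.3 kcal/mol): the latter is within the allowance. None of the 166 steps counted is this step.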